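`C[C:9]1=[C:8](c2ccc(C#N)cc2)[CH2:5][C:4](=[O:1])[CH2:6]1>>C[C:9]([C:8](c1ccc(C#N)cc1)=[CH2:5])=[CH2:6].[C-:4]#[O+:1]`

`C[C:9]1=[C:8](c2ncco2)[CH2:5][C:4](=[O:1])[CH2:6]1>>C[C:9]([C:8](c1ncco1)=[CH2:5])=[CH2:6].[C-:4]#[O+:1]`

Taken from left to right as drawn, the one reaction is a cheletropic loss of carbon monoxide from a cyclic ketone to a diene and so is the other.

A single group separates the two reactions: the 4-cyanophenyl member carries a 4-cyanophenyl ring on C8, and the oxazol-2-yl member carries an oxazol-2-yl ring on that atom. On the left-hand side of each reaction stands one molecule, a five-membered cyclic ketone with a carbon-carbon double bond in the ring. Its ring atoms run C4, C5, C8, C9, C6 and back to C4, with O1 doubly bonded to C4, the ring double bond between C8 and C9, and a methyl group on C9. On the right-hand side of each reaction stand two molecules, a diene and carbon monoxide. The diene is the four-carbon chain C5, C8, C9, C6. The carbon monoxide consists of C4 and O1, drawn with a formal negative charge on C4 and a formal positive charge on O1. In both members, C5-C4 and C6-C4 break, and C4 is then bonded to O1 alone. C5-C8 and C9-C6 each rise to a double bond, C8-C9 drops to a single bond, and C4-O1 rises to a triple bond. The changed group sits on C8 on each side, directly on an atom whose bonds change, and on the left-hand side C5 stands between C8 and C4.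

Reactants and products keep their gas-phase structures, and the solvent model is applied to these in a single-point calculation; what is compared throughout is the electronic reaction energy at B3LYP-D3(BJ)/def2-SVP; one definition serves both members: right-hand side less left-hand side, taken between the separate, relaxed molecules of the two sides; reaction energies are ranked with their signs, the more negative being the lower, and not ranked at 1.0 kcal/mol or less apart. In the gas phase the 4-cyanophenyl member shows a reaction energy of 32.5 kcal/mol, the oxazol-2-yl member one of 35.8 kcal/mol; the two differ by 3.3 kcal/mol, with the 4-cyanophenyl member the lower. The 4-cyanophenyl member's reaction energy in a conductor-like polarizable continuum model of acetonitrile amounts to 35.7 kcal/mol, the oxazol-2-yl member's to 38.3 kcal/mol; the 4-cyanophenyl member's reaction energy is the lower of the two, by 2.6 kcal/mol. The difference, the oxazol-2-yl member's reaction energy less the 4-cyanophenyl member's, is what a formal exchange would cost or give: the oxazol-2-yl member's reaction forwards together with the 4-cyanophenyl member's backwards. Between the gas phase and the conductor-like model of acetonitrile the shifts in reaction energy are +3.2 kcal/mol for the 4-cyanophenyl member, +2.5 kcal/mol for the oxazol-2-yl member; the difference reads +3.3 kcal/mol in the gas phase and +2.6 kcal/mol in the conductor-like model of acetonitrile and so changes by 0.7 kcal/mol. The count for this class covers 320 pairs built from 264 reactions: signs aside, the median is 2.3 kcal/mol for a reaction energy's shift and 0.4 kcal/mol for a difference's change, and 0.9 kcal/mol bounds the change in eight pairs out of ten; ranking is possible in the gas phase for 192 pairs: in the conductor-like model of acetonitrile the ranking comes out the same in 175, opposite in none, too close to call in 17; this pair was itself counted. On a further pair from this class, the difference in the gas phase is kept as the estimate in the conductor-like model of acetonitrile, with 0.9 kcal/mol either way covering eight cases out of ten; the ranking is kept in 175 of 192 ranked pairs; one reaction energy alone shifts by 2.3 kcal/mol in the median, at least double the 0.4 kcal/mol of a difference; what is measured is the change of medium, not the error of the continuum model. In this pair the difference changes by 0.7 kcal/mol, within the rule's 0.9 kcal/mol; the 4-cyanophenyl member stays the lower member, in the gas phase and in the conductor-like model of acetonitrile.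

How often such an estimate holds was counted on some computed cases of the class; for further cases it may hold less often.

B3LYP-D3(BJ)/def2-SVP puts the gas-phase reaction energies too high: on the same geometries ωB97M-V/def2-TZVP gives +26.4 kcal/mol for the 4-cyanophenyl member and +29.1 kcal/mol for the oxazol-2-yl member.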